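`N#CC[N:9]=[N+:3]=[N-:7].C[C:8]1=[CH:5]C1>>C[C@:8]12C[C@H:5]1[N:7]=[N:3][N:9]2CC#N`

`CC(C)[N:9]=[N+:3]=[N-:7].C[C:8]1=[CH:5]C1>>CC(C)[N:9]1[N:3]=[N:7][C@@H:5]2C[C@:8]12C`

One class holds both reactions shown: taken from left to right as drawn, either one is a 1,3-dipolar cycloaddition of an azide to an alkene.

The cyanomethyl member and the isopropyl member differ in one group, the substituent on N9. On the left-hand side of each reaction stand two molecules: an azide with the nitrogen chain N9, N3, N7, and a methylcyclopropene whose ring double bond joins C8, the methyl-bearing carbon, to C5. The right-hand side of each holds one bicyclic molecule. Two bonds form, N9-C8 and N7-C5, and they close a ring of five atoms: N9, N3, N7, C5 and C8. C8-C5 drops to a single bond and belongs to both this new ring and the three-membered carbon ring. N9-N3 also drops to a single bond. The positive charge on N3 and the negative charge on N7 are gone on the right-hand side. The changed group is bonded to N9 on each side: at the end of the azide chain on the left, and on a ring nitrogen bonded to N3 and C8 on the right. In the cyanomethyl member a methylene carbon links N9 to the group, with the cyano group on that carbon. In the isopropyl member the linking carbon carries two methyl groups.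

Neither the kind of energy nor the medium changes: each number is an electronic reaction energy in the gas phase; for both members the reaction energy is taken between the separate, relaxed molecules of the two sides, right-hand side less left-hand side; the same structures, those optimised at B3LYP-D3(BJ)/def2-SVP, are used at both levels; lower means further towards the negative; at 1.0 kcal/mol or less apart, two reaction energies are too close to call.

For the reaction energy at B3LYP/def2-SVP the calculation returns -47.5 kcal/mol for the cyanomethyl member and -43.8 kcal/mol for the isopropyl member; the two differ by 3.7 kcal/mol, with the cyanomethyl member the lower.

Taken at B3LYP-D3(BJ)/def2-SVP, the reaction energy is -54.7 kcal/mol in the cyanomethyl member's case and -51.4 kcal/mol in the isopropyl member's; the difference comes to 3.3 kcal/mol, and the lower value belongs to the cyanomethyl member.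

Run the isopropyl member's reaction forwards and the cyanomethyl member's backwards, on paper: the energy of that exchange is the isopropyl member's reaction energy less the cyanomethyl member's.

On going from B3LYP/def2-SVP to B3LYP-D3(BJ)/def2-SVP the reaction energy of the cyanomethyl member shifts by -7.2 kcal/mol, the one of the isopropyl member by -7.6 kcal/mol; the difference reads +3.7 kcal/mol at B3LYP/def2-SVP and +3.3 kcal/mol at B3LYP-D3(BJ)/def2-SVP and so changes by 0.4 kcal/mol.

From 758 reactions of this class 837 pairs were formed and counted: 0.6 kcal/mol is the median size of a difference's change, 7.1 kcal/mol that of a reaction energy's shift; in eight pairs out of ten the change is 1.2 kcal/mol or less; of 578 pairs with a lower member at B3LYP/def2-SVP, that member is still the lower at B3LYP-D3(BJ)/def2-SVP in 501, the other one in none, and the call is too close in 77; this pair is one of the pairs counted for the class.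

For a pair of the class that was not counted, take the difference at B3LYP-D3(BJ)/def2-SVP to be its value at B3LYP/def2-SVP: within 1.2 kcal/mol of that value eight times out of ten; in 501 of the 578 ranked pairs the lower member stays the same; single reaction energies are shifted at least twice as much, 7.1 kcal/mol against 0.6 kcal/mol in the median; agreement between the two settings is counted; the accuracy of either level is a separate matter.

The rule, applied to this pair, misses by 0.4 kcal/mol, within the 1.2 kcal/mol allowed; at B3LYP/def2-SVP as at B3LYP-D3(BJ)/def2-SVP, the lower reaction energy belongs to the cyanomethyl member.

How often such an estimate holds was counted on some computed cases of the class; for further cases it may hold less often.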